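`[CH:4]#[N+:8][S-:5].c1coc([C:7]2=[CH:2]CCC2)n1>>c1coc([C@:7]23CCC[C@H:2]2[CH:4]=[N:8][S:5]3)n1`

`C[C:4]#[N+:8][S-:5].c1coc([C:7]2=[CH:2]CCC2)n1>>C[C:4]1=[N:8][S:5][C@:7]2(c3ncco3)CCC[C@H:2]12`

The two reactions drawn here belong to one class: read from left to right, each is a 1,3-dipolar cycloaddition of a nitrile sulfide to an alkene.

Same in both the hydrogen member and the methyl member: the alkene partner, a cyclopentene with C7 and C2 as its double-bonded ring carbons. C2 carries one hydrogen; C7 carries an oxazole ring, attached through the carbon that stands between the ring oxygen and the ring nitrogen. The other partner is a three-atom chain, C4, N8, S5, with C4-N8 drawn as a triple bond, a formal plus on N8 and a formal minus on S5. Two bonds form, C4-C2 and S5-C7. Nothing is drawn as breaking outright. C2-C7 drops to a single bond, and C4-N8, triple in the partner, is drawn double in the product. Note for later: the one group changed is the substituent on C4, a hydrogen in the hydrogen member, a methyl group in the methyl member. It sits directly on a reacting atom, one that gains a bond, C4-C2. Each product is neutral and bicyclic: a new five-membered ring of C4, N8, S5, C7 and C2, sharing C2-C7 with the original five-membered carbon ring. C7 ends up holding S5 and the oxazole ring; C2 still has its hydrogen.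

The geometries come from the gas phase for both media; the zero of both barriers is the separated molecules; every barrier below is an electronic energy at B3LYP-D3(BJ)/def2-SVP; no lower barrier is named where the two lie within 1.0 kcal/mol.

The hydrogen member comes to a barrier of 2.3 kcal/mol in the gas phase, the methyl member to one of 2.8 kcal/mol; with 0.5 kcal/mol between the two, the barriers are too close to call.

In a conductor-like polarizable continuum model of acetonitrile the barrier is 4.0 kcal/mol for the hydrogen member and 6.0 kcal/mol for the methyl member; the gap is 2.0 kcal/mol, and the lower barrier is the hydrogen member's.

Going from the gas phase to the conductor-like model of acetonitrile, the barrier of the hydrogen member moves by +1.7 kcal/mol, that of the methyl member by +3.2 kcal/mol; the gap, the methyl member's barrier less the hydrogen member's, goes from +0.5 kcal/mol to +2.0 kcal/mol: a move of 1.5 kcal/mol.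

For the 522 pairs counted in this class, which 364 reactions make up, by size, the median move is 2.9 kcal/mol for a barrier and 0.6 kcal/mol for a gap, and eight gaps of ten move by 1.2 kcal/mol or less; among the 284 pairs with a called gap in the gas phase the order is the same in the conductor-like model of acetonitrile for 235, the other way round for 1 and too close to call for 48; this pair is among those counted.

Should a further pair of this class come up, the gap in the gas phase stands for the gap in the conductor-like model of acetonitrile, give or take 1.2 kcal/mol in eight cases of ten; against a gap's 0.6 kcal/mol, a barrier's own median move is 2.9 kcal/mol: twice as much or more; these numbers are on the change of medium alone, not on how true the continuum model is.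

With 1.5 kcal/mol, the move of this pair's gap lies beyond the 1.2 kcal/mol that eight of ten keep; in the gas phase the two are too close to call; in the conductor-like model of acetonitrile the hydrogen member has the lower barrier.

How often such an estimate holds was counted on some computed cases of the class; for further cases it may hold less often.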